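Exam question: for the step `c1ccc([N-:9][N+:6]#[CH:3])cc1.C[C:2](C)=[CH2:7]>>C[C:2]1(C)[N:9](c2ccccc2)[N:6]=[CH:3][CH2:7]1`, how high is the barrier at each of three levels of theory on one set of optimised geometries, and how far apart do these numbers lie?

At the saddle point, the reacting atoms C3, N6, N9, C2 and C7 form a ring of five atoms. On the left of the drawing stands a chain of three atoms. C3 carries one hydrogen and is drawn with a triple bond to N6, which bears the positive formal charge. N6 is joined to N9, which bears the negative formal charge and the phenyl ring. In the partner, C2 carries two methyl groups and C7 is a methylene end, and the two are joined by a double bond. Two bonds form, C3-C7 and N9-C2. The C7-C2 bond drops to a single bond, and C3-N6 is drawn as a double bond in the product. There, C2 keeps both methyl groups and C7 stands as a ring methylene between C2 and C3. As drawn, from left to right, this step is a 1,3-dipolar cycloaddition of a nitrile imine to an alkene.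

What is the barrier of this step, what is its reaction energy, and how far do both numbers differ from level to level? The saddle point and the minima on both sides were optimised at B3LYP-D3(BJ)/def2-SVP, and every other level here is a single point on those geometries. Here the level is B3LYP-D3(BJ)/def2-SVP in the gas phase, energies are told in electronic energy and a barrier is measured from the separated molecules, save where something else is named. The calculation for the step gives a barrier that comes to 2.6 kcal/mol above the separated molecules, in electronic energy at B3LYP-D3(BJ)/def2-SVP in the gas phase. For the two sides of the drawing it yields a reaction energy of -61.0 kcal/mol between the separate, relaxed molecules of the two sides, in electronic energy at B3LYP-D3(BJ)/def2-SVP in the gas phase.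

The next question concerns the basis set: what is the barrier at B3LYP-D3(BJ)/def2-TZVP? Single points there come to a barrier that comes to 5.0 kcal/mol above the separated molecules, in electronic energy at B3LYP-D3(BJ)/def2-TZVP//B3LYP-D3(BJ)/def2-SVP in the gas phase. Going from B3LYP-D3(BJ)/def2-SVP to B3LYP-D3(BJ)/def2-TZVP//B3LYP-D3(BJ)/def2-SVP, in electronic energy in the gas phase, raises the barrier, counted from the separated molecules, by 2.4 kcal/mol. The two sides of the step now stand at a reaction energy of -53.9 kcal/mol between the separate, relaxed molecules of the two sides, in electronic energy at B3LYP-D3(BJ)/def2-TZVP//B3LYP-D3(BJ)/def2-SVP in the gas phase.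

Then the basis set stays and the functional changes, which leads to ωB97M-V/def2-TZVP, once more as single points on those geometries. Here the step has a barrier that comes to 7.0 kcal/mol above the separated molecules, in electronic energy at ωB97M-V/def2-TZVP//B3LYP-D3(BJ)/def2-SVP in the gas phase. Its two sides are separated by a reaction energy of -65.7 kcal/mol between the separate, relaxed molecules of the two sides, in electronic energy at ωB97M-V/def2-TZVP//B3LYP-D3(BJ)/def2-SVP in the gas phase. Set against the level of the geometries, going from B3LYP-D3(BJ)/def2-SVP to ωB97M-V/def2-TZVP//B3LYP-D3(BJ)/def2-SVP, in electronic energy in the gas phase, raises the barrier, counted from the separated molecules, by 4.4 kcal/mol.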